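Trifluoromethyl, methylthio and two methyl groups sit right on the reacting atoms in this drawing: `C[N-:1][N+:6]#[C:3]C(F)(F)F.CS[C:9]#[C:2]C>>CS[c:9]1[n:1](C)[n:6][c:3](C(F)(F)F)[c:2]1C`. The step drawn here, read from left to right, is a 1,3-dipolar cycloaddition of a nitrile imine to an alkyne.

Take the nitrile imine on the left. N1 carries a methyl group and the formal negative charge. A single bond joins N1 to N6, which carries the formal positive charge. N6 is tied to C3 by a triple bond, and C3 carries the trifluoromethyl group, three fluorines on one carbon.

Now the alkyne. Its triple bond runs between C9 and C2. C9 carries a sulfur atom, and that sulfur carries a methyl group of its own. C2 carries a plain methyl group. C3 and both alkyne carbons have no hydrogen on them.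

Then the bonds. Two new bonds form between the partners. C3-C2 joins the carbon with the trifluoromethyl group to the alkyne carbon with the methyl group. N1-C9 joins the nitrogen with the methyl group to the alkyne carbon with the sulfur. N6 is the one reacting atom that gains no new partner. The triple bonds C3-N6 and C2-C9 each become a bond of the new ring, and N1 and N6 stay bonded to each other. The two formal charges of the left-hand molecule are gone from the product.

The product is a pyrazole, and what is new in it is the ring N1, N6, C3, C2, C9. The trifluoromethyl group stays on C3, the methyl groups on N1 and C2, the methylthio group on C9, and N6 is a bare ring nitrogen.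

Both barriers are electronic energies in the gas phase, counted from the separated molecules, on geometries from B3LYP-D3(BJ)/def2-SVP. -1.6 kcal/mol: by so much this step's barrier moves from M06-2X/def2-TZVP, 11.4 kcal/mol, to ωB97M-V/def2-TZVP, 9.8 kcal/mol. The 103 steps of its class computed alike show -1.5 kcal/mol in the median for that change, eight of ten between -2.1 kcal/mol and -1.1 kcal/mol: this step lies inside that span. A next step of this class computed alike: its barrier at M06-2X/def2-TZVP plus the class's median, give or take 0.6 kcal/mol, is what to expect at ωB97M-V/def2-TZVP: it held in eight of ten or more of these steps. On this step itself 11.4 kcal/mol with the median added gives 9.9 kcal/mol, 0.1 kcal/mol from the 9.8 kcal/mol at ωB97M-V/def2-TZVP: within that allowance.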